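`CC(C)C[C:5](=[O:9])[CH:8]=[C:6]=[O:3].C[C:10]#[C:2]C`

Let me look at the atoms. The carbonyl carbon C5 carries an isobutyl group and its oxygen O9. Next to it sits C8, a carbon with one hydrogen. C8 is joined to the ketene carbon C6, which holds O3. On the other partner, C10 and C2 are the two carbons of the triple bond, and each bears one methyl group.

Here is the step: `CC(C)C[C:5](=[O:9])[CH:8]=[C:6]=[O:3].C[C:10]#[C:2]C>>CC(C)C[c:5]1[o:9][c:10](C)[c:2](C)[c:6](=[O:3])[cH:8]1`. As drawn, from left to right, this step is a [4+2] cycloaddition of an alpha-oxoketene with an alkyne to a 4H-pyran-4-one.

I trace the atoms through it. O9 ends up joined to C10, and C6 ends up joined to C2. So O9-C10 forms and C6-C2 forms. Those are the two new bonds. C5-C8 rises to a double bond. O9-C5 drops to a single bond. C8-C6 drops to a single bond. C10-C2 drops from a triple to a double bond. The product as drawn holds a six-membered ring with one oxygen in it. The two methyl groups stand on neighbouring ring atoms, and the isobutyl group stays on C5.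

Now the structures behind the energies. The saddle point and the minima on both sides were optimised at B3LYP-D3(BJ)/def2-SVP. Every other level here is a single point on those structures.

That leaves three open questions. How high is the saddle point at each level? What does each level say about the two ends of the path? Which sign and size does each shift carry, counted against the level of the optimisation?

I need the convention before any energy. Barriers are counted from the complex of the two partners; unless something else is named they are given in electronic energy, in the gas phase, at B3LYP-D3(BJ)/def2-SVP.

I begin with the level of the optimisation. The calculation gives the step a barrier of 20.8 kcal/mol in electronic energy above the complex of the two partners at B3LYP-D3(BJ)/def2-SVP in the gas phase. I write that down and take the single points one at a time. The saddle point now stands at a barrier of 27.3 kcal/mol in electronic energy above the complex of the two partners at M06-2X/def2-TZVP//B3LYP-D3(BJ)/def2-SVP in the gas phase. Next comes a barrier of 26.4 kcal/mol in electronic energy above the complex of the two partners at ωB97M-V/def2-TZVP//B3LYP-D3(BJ)/def2-SVP in the gas phase. The third single point brings a barrier of 25.3 kcal/mol in electronic energy above the complex of the two partners at ωB97X-D/def2-SVP//B3LYP-D3(BJ)/def2-SVP in the gas phase.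

Now the two ends of the path, in the same order. I start from a reaction energy of -54.0 kcal/mol in electronic energy between the minima at the two ends of the path at B3LYP-D3(BJ)/def2-SVP in the gas phase. The first single point yields a reaction energy of -50.2 kcal/mol in electronic energy between the minima at the two ends of the path at M06-2X/def2-TZVP//B3LYP-D3(BJ)/def2-SVP in the gas phase. The second yields a reaction energy of -50.7 kcal/mol in electronic energy between the minima at the two ends of the path at ωB97M-V/def2-TZVP//B3LYP-D3(BJ)/def2-SVP in the gas phase. The third yields a reaction energy of -56.3 kcal/mol in electronic energy between the minima at the two ends of the path at ωB97X-D/def2-SVP//B3LYP-D3(BJ)/def2-SVP in the gas phase.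

That settles the energies at each level. One question remains, the shifts of the barrier, and I keep the same order of levels.

Going from B3LYP-D3(BJ)/def2-SVP to M06-2X/def2-TZVP//B3LYP-D3(BJ)/def2-SVP, in electronic energy in the gas phase, raises the barrier, counted from the complex of the two partners, by 6.5 kcal/mol. Next, going from B3LYP-D3(BJ)/def2-SVP to ωB97M-V/def2-TZVP//B3LYP-D3(BJ)/def2-SVP, in electronic energy in the gas phase, raises the barrier, counted from the complex of the two partners, by 5.6 kcal/mol. Finally, going from B3LYP-D3(BJ)/def2-SVP to ωB97X-D/def2-SVP//B3LYP-D3(BJ)/def2-SVP, in electronic energy in the gas phase, raises the barrier, counted from the complex of the two partners, by 4.5 kcal/mol.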